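The forecaster's first thought on seeing the two structures was that the triple bond would be unactivated. The reaction as drawn is `Clc1cccc([N:6]=[N+:1]=[N-:5])c1.C[C:4]#[CH:7]>>C[c:4]1[n:5][n:1][n:6](-c2cccc(Cl)c2)[cH:7]1`. As drawn, from left to right, this step is a 1,3-dipolar cycloaddition of an azide to an alkyne. Partner A is `[N-:5]=[N+:1]=[N:6]c1cccc(Cl)c1`, which bears N1, N5 and N6, and partner B is `[CH:7]#[C:4]C`, which bears C4 and C7.

Partner A carries an aryl ring with a chlorine substituent. N6 is the nitrogen attached to that ring, N1 stands in the middle of the chain, and N5 is the terminal nitrogen. In partner B the triple bond lies between C4 and C7; C4 carries the methyl group and C7 carries a hydrogen. N6-C7 forms and N5-C4 forms. The product is a five-membered ring that bears the methyl group and the chloroaryl group.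

From these structures alone, the forecaster reasoned that the methyl group would be only a weak donor. It reasoned that the chlorine would be a mild inductive acceptor and would not strongly polarise the reaction. The forecaster concluded that the cost of bending the two molecules would dominate the barrier. It expected the cost of bringing two molecules together to come on top in free energy. For the transition state the forecaster argued that C4 would be the more electrophilic carbon, and it mistook N5 for the more nucleophilic end, which in an azide is the substituted nitrogen, here N6. It expected N5-C4 to be the shorter forming bond and N6-C7 the longer one. The forming bonds should still be long next to the final ring bonds, and the forecaster thought the new ring would be far from formed. The forecaster judged that the bending imposed on the azide was enough to call the position central.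

The geometry is the natural place to begin the comparison. The optimised structure has N6-C7 at 2.21 Å at the transition state. The forecast of 2.30 Å for N6-C7 proved 0.09 Å too long, which counts as a hit. The second forming bond appears in the same structure with N5-C4 at 2.14 Å. The forecast of 2.15 Å for N5-C4 proved 0.01 Å too long, which counts as a hit. Set side by side, N6-C7 at the transition state, 2.21 Å, is longer than N5-C4, 2.14 Å. For scale, the finished ring has N6-C7 at 1.37 Å at the product end of the path and N5-C4 at 1.37 Å.

Distances alone leave open how far the electrons have moved between the partners' old bonds and the new ones. Bond orders are Wiberg bond orders in the IAO basis and charges are IAO charges, at B3LYP-D3(BJ)/def2-SVP. The two new contacts appear with an N6-C7 bond order of 0.27 at the transition state and an N5-C4 bond order of 0.31. Within the two partners, the same structure has an N1-N5 bond order of 2.11 and a C7-C4 bond order of 2.53. Progress can be stated directly: N6-C7 has covered 22% of the way to its product bond order, and N5-C4 has covered 24% of the way to its product bond order. Over the pair, the two forming bonds have made 23% of their change in bond order on average. The blind forecast that the transition state would be central does not hold: the transition state is early.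

The remaining question is the energy of reaching this structure. Here the level is ωB97M-V/def2-TZVP//B3LYP-D3(BJ)/def2-SVP in the gas phase, energies are told in free energy (low modes after Grimme, 1 atm) and a barrier is measured from the separated molecules, save where something else is named. Split into the work of deforming each partner and the attraction between them, the 19.8 kcal/mol of electronic energy to distort partner A, the 7.9 kcal/mol of electronic energy to distort partner B and the electronic interaction energy of -12.7 kcal/mol between them add up to the barrier of 15.0 kcal/mol in electronic energy above the separated molecules at B3LYP-D3(BJ)/def2-SVP in the gas phase. Between the frontier orbitals of the two partners, the gap from the HOMO of partner B to the LUMO of partner A at B3LYP-D3(BJ)/def2-SVP, 6.0 eV, is smaller than the gap from the HOMO of partner A to the LUMO of partner B at B3LYP-D3(BJ)/def2-SVP, 7.9 eV. For the step as a whole, the calculation arrives at a reaction energy that comes to -53.7 kcal/mol between the separate, relaxed molecules of the two sides, in free energy (low modes after Grimme, 1 atm) at ωB97M-V/def2-TZVP//B3LYP-D3(BJ)/def2-SVP in the gas phase. The climb in free energy comes out as a 33.0 kcal/mol barrier above the separated molecules, in free energy (low modes after Grimme, 1 atm) at ωB97M-V/def2-TZVP//B3LYP-D3(BJ)/def2-SVP in the gas phase. The blind forecast of 35.0 kcal/mol for the barrier in free energy (low modes after Grimme, 1 atm) above the separated molecules at ωB97M-V/def2-TZVP//B3LYP-D3(BJ)/def2-SVP in the gas phase proved 2.0 kcal/mol too high, which counts as a hit.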